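We write `C[c:4]1[n:10][cH:3][cH:1][n:9][n:8]1.C[CH:6]=[CH2:11]>>C[C@@:4]12[N:10]=[CH:3][C@@H:1]([N:9]=[N:8]1)[CH2:11][C@H:6]2C` on the board, and two bonds have to be made: C4-C6 and C1-C11. Let us read the ring. C4 carries the methyl group, and it is linked to C1 through N8 and N9 on one side and through N10 and C3 on the other. The alkene brings C6, which carries its own methyl group, and the terminal C11. The new bonds tie the two alkene carbons to C4 and C1, so the product has three two-atom bridges between those ring carbons: N8-N9, N10-C3 and C6-C11. Around the old ring the drawing changes as well. C4-N8, N9-C1, C4-N10 and C3-C1 each drop to a single bond, N8-N9 and N10-C3 each rise to a double bond, and C6-C11 drops to a single bond.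

The step drawn here, read from left to right, is a Diels-Alder reaction of an azine with an alkene.

Now the questions for the board. How high is the saddle point between these two ends? When somebody quotes the barrier of this one saddle point, which number do they mean, and how far apart do the candidates lie? And where does the step finish, measured from where it began?

What follows is electronic energy at ωB97M-V/def2-TZVP on geometries from B3LYP-D3(BJ)/def2-SVP in the gas phase wherever nothing else is named, with each barrier counted from the separated molecules. We begin with the bare number, and the calculation finds a 20.9 kcal/mol barrier in electronic energy above the separated molecules at ωB97M-V/def2-TZVP//B3LYP-D3(BJ)/def2-SVP in the gas phase. We put in the zero-point energy and write down a 22.9 kcal/mol barrier in electronic energy with zero-point energy above the separated molecules at ωB97M-V/def2-TZVP//B3LYP-D3(BJ)/def2-SVP in the gas phase.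

The enthalpy of activation is the heat content of the saddle point minus that of the separated molecules, with the vibrational and thermal terms included. For this saddle point we write a 21.8 kcal/mol barrier in enthalpy above the separated molecules at ωB97M-V/def2-TZVP//B3LYP-D3(BJ)/def2-SVP in the gas phase. Going from electronic energy to enthalpy at B3LYP-D3(BJ)/def2-SVP in the gas phase moves the barrier, counted from the separated molecules, by 0.9 kcal/mol, which counts as about the same.

The next column on the board is the harmonic free energy, and it holds a 36.4 kcal/mol barrier in free energy (harmonic, 1 atm) above the separated molecules at ωB97M-V/def2-TZVP//B3LYP-D3(BJ)/def2-SVP in the gas phase. Going from electronic energy to free energy (harmonic, 1 atm) at B3LYP-D3(BJ)/def2-SVP in the gas phase raises the barrier, counted from the separated molecules, by 15.5 kcal/mol. Now we change the treatment of the low modes, and the column holds a 36.4 kcal/mol barrier in free energy (low modes after Grimme, 1 atm) above the separated molecules at ωB97M-V/def2-TZVP//B3LYP-D3(BJ)/def2-SVP in the gas phase.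

Last comes the standard state. With harmonic modes we write a 34.5 kcal/mol barrier in free energy (harmonic, 1 M) above the separated molecules at ωB97M-V/def2-TZVP//B3LYP-D3(BJ)/def2-SVP in the gas phase. With the low modes treated after Grimme we write a 34.5 kcal/mol barrier in free energy (low modes after Grimme, 1 M) above the separated molecules at ωB97M-V/def2-TZVP//B3LYP-D3(BJ)/def2-SVP in the gas phase.

That leaves the far end of the path, the bridged product. The path has a reaction energy in electronic energy between the minima at the two ends of the path at B3LYP-D3(BJ)/def2-SVP in the gas phase that comes to -8.5 kcal/mol. The step has a reaction energy in electronic energy between the minima at the two ends of the path at ωB97M-V/def2-TZVP//B3LYP-D3(BJ)/def2-SVP in the gas phase that comes to -14.0 kcal/mol.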